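I look at the drawing. The methoxy member reacts like this: `COC(=O)[N-:4][N+:8](C)=[CH2:2].FC(F)(F)OC[C:1]#[CH:5]>>COC(=O)[N:4]1[N:8](C)[CH2:2][C:1](COC(F)(F)F)=[CH:5]1`. I read the first molecule, `[CH2:2]=[N+:8](C)[N-:4]C(=O)OC`. N4 carries the negative charge and a carbonyl group. That carbonyl carbon bears the methoxy group. N8 carries the positive charge, a methyl group and the methylene end C2. The trifluoromethyl member starts from `[CH2:2]=[N+:8](C)[N-:4]C(=O)C(F)(F)F`. One group is swapped: a trifluoromethyl group stands where the methoxy group stood. The alkyne is `[CH:5]#[C:1]COC(F)(F)F` in both members. C1 is its internal carbon, and C5 is its terminal carbon. Two bonds form: C2-C1 and N4-C5. I note where the change sits. It is on the carbonyl carbon, right next to N4, and N4 gains a bond.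

What would that swap do? The forecaster reasoned that the trifluoromethyl group would pull density out of the carbonyl. It reasoned that the methoxy oxygen would push density back in. N4 should then be far less nucleophilic in the trifluoromethyl member, and its occupied orbital should sit lower. Against a nearly neutral alkyne, that occupied orbital was expected to do the main work with the alkyne's empty orbital. A lower occupied orbital should mean a higher barrier. The forecaster concluded that the methoxy member would have the lower barrier. The forecaster guessed a size for the gap as well.

Unless something else is named, an energy here is an electronic energy at ωB97M-V/def2-TZVP on geometries from B3LYP-D3(BJ)/def2-SVP in the gas phase and a barrier is counted from the separated molecules. The blind forecast that the methoxy member would have the lower barrier holds: the barrier in electronic energy above the separated molecules at ωB97M-V/def2-TZVP//B3LYP-D3(BJ)/def2-SVP in the gas phase for the methoxy member, 3.0 kcal/mol, is lower than that for the trifluoromethyl member, 9.6 kcal/mol. As for the size, the blind forecast of 3.0 kcal/mol for the gap by which the methoxy member would lie below the other, both barriers taken in electronic energy above the separated molecules at ωB97M-V/def2-TZVP//B3LYP-D3(BJ)/def2-SVP in the gas phase, came out 3.6 kcal/mol too small. Going from one member to the other, the barrier in electronic energy above the separated molecules at ωB97M-V/def2-TZVP//B3LYP-D3(BJ)/def2-SVP in the gas phase of the trifluoromethyl member lies 6.6 kcal/mol above that of the methoxy member.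

Now I go to the transition states. The change stands beside N4. I take N4-C5 now. N4-C5 at the transition state of the methoxy member, 2.16 Å, is shorter than that bond at the transition state of the trifluoromethyl member, 2.23 Å. Then I turn to the other new bond, C2-C1. C2-C1 at the transition state of the methoxy member, 2.40 Å, is longer than that bond at the transition state of the trifluoromethyl member, 2.28 Å. The bond orders are of Wiberg's kind, in the IAO basis, at B3LYP-D3(BJ)/def2-SVP. How far has each bond come? At the transition state of the methoxy member, N4-C5 and C2-C1 are about equally far along, and C2-C1 and N4-C5 are about equally far along at the transition state of the trifluoromethyl member. Across the pair, the two members are about the same in the share of its change in bond order that C2-C1 has made and the share of its change in bond order that N4-C5 has made, all at the transition state. Where on the path do these points sit? The transition state is early in both members. Where does the step end? The drawn product holds a five-membered ring in both members. The reaction energy in electronic energy between the separate, relaxed molecules of the two sides at ωB97M-V/def2-TZVP//B3LYP-D3(BJ)/def2-SVP in the gas phase for the trifluoromethyl member, -61.6 kcal/mol, is higher than that for the methoxy member, -70.6 kcal/mol.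

Does the N4-C5 distance go along with the barrier here?

In this pair the lower barrier in electronic energy above the separated molecules at ωB97M-V/def2-TZVP//B3LYP-D3(BJ)/def2-SVP in the gas phase goes with the shorter N4-C5 distance at the transition state.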